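The forecaster in this case saw the drawn structures, the list of changing bonds and the question asked of them, and it saw no number of the calculation. The step as drawn is `C1[C@@H]([N:3](Cc2ccccc2)CCC[CH2:6][Br:2])[C@@H](O)CO[C@H]1C(c1ccccc1)c1ccccc1>>[C@H]1([C@H]([N+:3]2(Cc3ccccc3)[CH2:6]CCC2)C[C@H](C(c2ccccc2)c2ccccc2)OC1)O.[Br-:2]`. The drawing shows a displacement of bromide by an amine of the same chain, which closes a ring. In the reactant N3 carries a benzyl group, a ring carbon and a butyl chain whose terminal carbon C6 bears Br2. A hydroxyl group stands on the ring carbon next to the one bearing N3. In the product N3 carries a formal positive charge, and bromide appears as an anion. N3-C6 forms and C6-Br2 breaks. The new ring in the product has five atoms, one nitrogen and four carbons.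

The forecaster expected a neutral molecule to give a cation and a bromide anion in the gas phase. It reasoned that only the attraction between the two ions should pay for this separation of charge. The forecaster argued that closing a five-membered ring at a primary carbon should lower the cost, as should bromide as the leaving group. It judged that the short tether would bend the nitrogen-carbon-bromine angle away from linear and that this should work against closure. It reasoned that the neighbouring hydroxyl group could help through a weak contact with the departing bromide and could hinder through one with the nitrogen of the reactant. The forecaster concluded with a single figure for the barrier. The forecaster reasoned that separating the charges should need substantial cleavage of C6-Br2, so that bond should be strongly stretched beyond its normal length. It expected N3-C6 to be fairly advanced at the transition state and longer than the finished bond.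

The calculation speaks to three items: the barrier and the two lengths. The origin of the geometries and energies is OrbMol v2, a neural network potential. Values are gas-phase free energy (Grimme's treatment of low modes, 1 atm and 298 K), counted from the path's first minimum. The overall step comes with a reaction energy of -3.3 kcal/mol, between the two end minima, where the products stay together as an ion pair. For the height of the step, the calculation finds a barrier of 27.7 kcal/mol. The blind guess of 23.0 kcal/mol for the barrier proved 4.7 kcal/mol too low. The path began from one starting conformer.

The geometry comes next. GFN2-xTB provided the bond orders, of Wiberg's kind. The reactant has C6-Br2 of length 1.95 Å at the start of the path. The saddle point has C6-Br2 with a bond order of 0.56 at the saddle and C6-Br2 measuring 2.49 Å at the transition state. The guess of 2.60 Å for C6-Br2 proved 0.11 Å too long.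

The product has an N3-C6 length of 1.54 Å at the path's end. The computed saddle point shows N3-C6 with a bond order of 0.31 in the transition state and N3-C6 measuring 2.07 Å at the saddle. The forecast of 2.05 Å for N3-C6 was 0.02 Å too short. The potential was trained to match ωB97M-V with def2-TZVPD.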